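The bonds to make and unmake in `CC[C:5](C(=[OH+])[C:1](F)=[CH2:9])=[CH2:2]>>CC[C:5]1=C(O)[C+:1](F)[CH2:9][CH2:2]1` are these: C9-C2 forms, C9-C1 drops to a single bond, and C5-C2 drops to a single bond. As drawn, from left to right, this step is a Nazarov cyclisation.

What is the reactant? It is a protonated ketone, a cation with its formal positive charge drawn on the oxygen, which bears one hydrogen. The carbonyl carbon has no label of its own and is bonded to two alkenyl arms. In one arm the carbonyl carbon is joined to C1, which bears a fluorine atom and is double-bonded to the methylene end C9. In the other arm the carbonyl carbon is joined to C5, which bears an ethyl group and is double-bonded to the methylene end C2.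

Which atoms meet? C9 and C2 are the two methylene ends, each with two hydrogens. They stand at the far ends of a chain that runs through C1, the carbonyl carbon and C5, so a ring closes when they join.

What is new in the product `CC[C:5]1=C(O)[C+:1](F)[CH2:9][CH2:2]1`? It holds a five-membered ring of C1, C9, C2, C5 and the unlabelled carbon. C9 and C2 are methylene groups joined to each other. The oxygen is a hydroxyl group on the unlabelled carbon, which shares a double bond with C5, and C5 still bears the ethyl group. C1 bears the fluorine atom and the formal positive charge.

The geometries come from B3LYP-D3(BJ)/def2-SVP; the barriers, electronic energies in the gas phase, count from the reactant at its lowest located minimum. 15.1 kcal/mol at B3LYP/def2-SVP, 14.5 kcal/mol at B3LYP-D3(BJ)/def2-SVP: this step's barrier moves by -0.6 kcal/mol between the two. The 130 steps of its class computed alike show -1.5 kcal/mol in the median for that change, eight of ten between -2.3 kcal/mol and -0.6 kcal/mol: this step lies at the upper edge of that span. For a next step of this class computed alike: add the class's median to the barrier at B3LYP/def2-SVP and allow for 0.9 kcal/mol: in eight of ten or more of these steps the sum lay that near the barrier at B3LYP-D3(BJ)/def2-SVP. For this step too the sum came within the allowance: 13.6 kcal/mol, 0.9 kcal/mol from its barrier at B3LYP-D3(BJ)/def2-SVP; taken as it is, the barrier at B3LYP/def2-SVP misses that at B3LYP-D3(BJ)/def2-SVP by 0.6 kcal/mol; this step is itself among the 130 steps counted.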